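In the alkene `C[C:6](C#N)=[CH2:7]`, C6 carries a methyl group and a cyano group, and C7 is a methylene end bearing two hydrogens. In the nitrile imine `[CH:2]#[N+:8][NH-:9]`, C2 and N9 each bear one hydrogen, with a formal positive charge on N8 and a formal negative charge on N9. The product side holds one molecule, `C[C@:6]1(C#N)[CH:2]=[N:8][NH:9][CH2:7]1`. The step drawn here, read from left to right, is a 1,3-dipolar cycloaddition of a nitrile imine to an alkene. Two bonds form: C2-C6 joins the carbon end of the nitrile imine to the substituted alkene carbon, and N9-C7 joins the nitrogen end to the methylene carbon. C6-C7 drops to a single bond. C2-N8, drawn triple on the reactant side, is drawn double in the product. The product is a ring of five atoms, running C6, C2, N8, N9, C7, and it carries no formal charges. C6 is a stereocentre in the product, drawn with one configuration. The comparison is of electronic energies in the gas phase; a reaction energy is the difference between the separate, relaxed molecules of the two sides; both levels are run on one set of geometries, from B3LYP-D3(BJ)/def2-SVP. From M06-2X/def2-TZVP to ωB97M-V/def2-TZVP this step's reaction energy goes from -61.2 kcal/mol to -64.3 kcal/mol; the shift is -3.1 kcal/mol. Over 323 counted steps of this class, the median shift is -3.4 kcal/mol and eight of ten fall between -4.1 kcal/mol and -2.9 kcal/mol; this step, one of those counted, lies inside that span. For a further step in this class, take 3.4 kcal/mol off the value at M06-2X/def2-TZVP, and the result estimates that step's reaction energy at ωB97M-V/def2-TZVP, with a margin of 0.7 kcal/mol, that span's farthest reach from its median; it is the shift's spread that the margin measures: how near either level comes to the true value is another matter. On this step: -61.2 kcal/mol less 3.4 kcal/mol gives -64.6 kcal/mol; the value computed at ωB97M-V/def2-TZVP is -64.3 kcal/mol, a gap of 0.3 kcal/mol, inside the margin.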